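Start with what you can read off the two structures, atom by atom. In `C/[CH:1]=[N+:7](/C)[O-:8]`, C1 carries a methyl group and a hydrogen, and it is joined by a double bond to N7. N7 holds the formal positive charge, carries a methyl group of its own and is bonded to O8, which holds the formal negative charge. In `CO/[CH:5]=[CH:4]/C`, the double bond runs between C5 and C4. C5 carries a methoxy group and a hydrogen; C4 carries a methyl group and a hydrogen. Now you have the groups on every reacting atom, and you can write the whole change as drawn: `C/[CH:1]=[N+:7](/C)[O-:8].CO/[CH:5]=[CH:4]/C>>CO[C@H:5]1[C@H:1](C)[N:7](C)[O:8][C@@H:4]1C`. As drawn, from left to right, this step is a 1,3-dipolar cycloaddition of a nitrone to an alkene.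

What must change? Read the right-hand side of the arrow with the labels in view. C1 is now joined to C5 and O8 is now joined to C4, so two bonds form, and C1, N7, O8, C4 and C5 make up a ring of five atoms. The methoxy group stays on C5, the methyl group stays on C4, and the methyl groups stay on C1 and N7. C1-N7 drops to a single bond, and C5-C4 drops to a single bond. The transition state of this path is the exo one. Endo and exo go by the alkene's methyl group here, and not by its ether group. What you want now are the positions of these atoms along the path, the height of the climb and the place of the transition state.

Two conventions come in here. Energies are given in electronic energy at B3LYP-D3(BJ)/def2-SVP in the gas phase and a barrier is counted from the complex of the two partners, unless something else is named. In the same way, by bond order is meant the Wiberg bond order in the IAO basis.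

Now put your eye on C1 and C5, and on O8 and C4, the pairs that have to bond: at 1% of the stretch of the path in which the bonds change, the electronic energy at B3LYP-D3(BJ)/def2-SVP in the gas phase is 8.4 kcal/mol above the complex of the two partners, with C1-C5 at 2.65 Å (bond order 0.05), O8-C4 at 2.54 Å (0.06).

How high is the climb from the complex? The calculation finds a barrier that comes to 18.9 kcal/mol above the complex of the two partners, in electronic energy at B3LYP-D3(BJ)/def2-SVP in the gas phase. Beside it stands a barrier that comes to 22.1 kcal/mol above the complex of the two partners, in electronic energy at ωB97M-V/def2-TZVP//B3LYP-D3(BJ)/def2-SVP in the gas phase.

And where on the stretch does that saddle point sit? The transition state comes at 46% of the stretch of the path in which the bonds change. Does that make it early or late? Early or late is judged here by the bond orders: on average the two forming bonds have come 39% of their way at the transition state (early under 40%, late over 60%), which makes it early; the place on the way, in per cent of the stretch, is a second measure. Along the path the bonds change in one stage.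

Cross the saddle point and read C1-C5 and O8-C4 once again: at 96% of the stretch of the path in which the bonds change, the electronic energy at B3LYP-D3(BJ)/def2-SVP in the gas phase is 10.8 kcal/mol below the complex of the two partners, with C1-C5 at 1.59 Å (bond order 0.93), O8-C4 at 1.63 Å (0.84).

Note that at 96% of that stretch the path is not yet at its end: the energy there lies 9.6 kcal/mol above the minimum at the product end of the path. The calculation gives a reaction energy of -20.4 kcal/mol between the minima at the two ends of the path, in electronic energy at B3LYP-D3(BJ)/def2-SVP in the gas phase.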